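Bonds first, and here is the step to read them from: `[Au+:7]<-1(<-[P:4](C(C)C)(C(C)C)C(C)C)<-[C:6](#[C:2]1C)c1c([NH2:3])c(ccc1)Oc1[n:1]c2ccc(cc2nc1C)Br>>[Au:7](<-[P:4](C(C)C)(C(C)C)C(C)C)[C:6]1=[C:2](C)[NH2+:3]c2c1cccc2Oc1[n:1]c2c(cc(cc2)Br)nc1C`. By the drawing, C2-N3 forms, and Au7-C2 breaks. Arrows in the drawing mark atoms through which ligands lend electrons to the metal, and neighbouring carbons with arrows are held side-on as one unit. The step is the closure of a five-membered ring by a neighbouring heteroatom on a gold-bound alkyne.

Reading the start, gold sits on the alkyne C6-C2, and C2 carries a methyl group. C6 is attached to a benzene ring, whose next carbon holds the amino nitrogen N3 with its hydrogen H3. The carbon after that holds an ether oxygen leading to a quinoxaline ring, which carries a methyl group and a bromine, with N1 as the ring nitrogen next to the carbon bearing that oxygen. In the starting complex Au7 bears triisopropylphosphine. A neural network potential named OrbMol v2 produced both geometries and energies. The whole is a singly charged cation, taken without a counterion. Reading the end, gold stays on C6 with its phosphine, a double bond joins C6 and C2, and the positive sign sits on N3, which keeps H3.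

The forecaster was given the structures, the type of step, the method and a remark on the start, but no number. The forecaster started from the cationic gold centre, reasoning that its electron-rich phosphine tempered the metal's electrophilicity a little yet favoured a clean slip into a gold-carbon sigma bond at C6. It picked C2 as the site of attack, since the methyl there helped carry positive charge, despite some added crowding. It rated N3 a moderate nucleophile, its lone pair being partly delocalised into a ring bearing an electron-withdrawing aryloxy group. It reasoned that the tight ring closure also made the alkyne bend, which cost strain, and it judged that together these pointed to a modest barrier. For the energy of the step, it weighed the localised charge on the ammonium against a strong vinyl gold bond and a possible hydrogen bond from the acidic ammonium hydrogen to the aryloxy oxygen or N1, and it settled on a mildly downhill step. With such balanced energetics, it placed the saddle point central to slightly early, with the metal slipping onto C6.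

OrbMol v2 imitates ωB97M-V/def2-TZVPD, and a small network trained at this level on similar steps corrected the electronic energies. Zero-point energy is left out of the electronic energies. Barriers count from the starting form, in gas-phase electronic energy. The calculation gives a barrier of 13.9 kcal/mol. One initial conformer lies behind the barrier. Counted from the start, the final form is 10.4 kcal/mol lower. The guess for the barrier, 12.0 kcal/mol, lay 1.9 kcal/mol too low. The guess of -6.0 kcal/mol for end minus start ended up 4.4 kcal/mol too high. The earlier and later steps of the cycle were left out.

Now the atoms, beginning with the ring closure. C2-N3 moves from 2.35 Å at the transition state to 1.50 Å at the end. On C2-N3 at the transition state the forecaster offered 2.00 Å, which is 0.35 Å too short. Next comes the gold side. At the start Au7-C6 is 2.31 Å, at the transition state 2.12 Å, at the end 2.07 Å. C6-C2 is 1.22 Å at the start, 1.25 Å in the transition state and 1.34 Å at the end. The angle Au7-C6-C2 is 74° at the start, 103° at the saddle and 127° at the end. The angle P4-Au7-C6 is 175° at the transition state and 179° at the end. Au7-P4 runs from 2.30 Å through 2.31 Å in the transition structure to 2.32 Å. One item from the forecast to check: the contact H3···N1 is 3.8 Å at the start, 2.3 Å in the transition state and 1.9 Å at the end. Last comes the bond given up. Au7-C2 passes from 2.30 Å at the start to 2.70 Å in the transition structure and to 3.07 Å at the end. For Au7-C2 at the saddle the guess, 2.70 Å, equals what was computed.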